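Which groups sit on the reacting atoms? The step as drawn is `C[C:8]#[N+:5][CH2-:6].C[C:3]#[C:4]c1ccc([N+](=O)[O-])cc1>>C[C:8]1=[N:5][CH2:6][C:3](C)=[C:4]1c1ccc([N+](=O)[O-])cc1`. In the first molecule C8 carries a methyl group, and N5 stands between C8 and C6, a methylene end with a formal negative charge beside the formal positive charge on N5. In the second molecule C3 carries a methyl group, and C4 carries a phenyl ring with a nitro group para to the alkyne.

Which bonds must change? C8-C4 and C6-C3 form. C4-C3 and C8-N5 are each drawn triple on the left and double on the right. The drawn product holds a five-membered ring. The step drawn here, read from left to right, is a 1,3-dipolar cycloaddition of a nitrile ylide to an alkyne.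

What should the energies look like? The forecaster reasoned that the dipole was among the most reactive of its kind. The forecaster thought that the nitroaryl group would lower the empty orbital of the alkyne. It expected a cost from bending the triple bond out of linearity and from the methyl group on C3, so the barrier should not vanish. The forecaster reasoned that two pi bonds of very reactive partners would be traded for two sigma bonds; it expected a strongly negative reaction energy.

How high is the climb? What follows is electronic energy at ωB97M-V/def2-TZVP on geometries from B3LYP-D3(BJ)/def2-SVP in the gas phase wherever nothing else is named, with each barrier counted from the separated molecules. The calculation arrives at a barrier of 7.8 kcal/mol in electronic energy above the separated molecules at ωB97M-V/def2-TZVP//B3LYP-D3(BJ)/def2-SVP in the gas phase. The blind forecast of 8.0 kcal/mol for the barrier in electronic energy above the separated molecules at ωB97M-V/def2-TZVP//B3LYP-D3(BJ)/def2-SVP in the gas phase came out 0.2 kcal/mol too high, which counts as a hit.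

From where is that climb counted? A second starting point is the complex of the two partners, and it brings a barrier of 12.3 kcal/mol in electronic energy above the complex of the two partners at ωB97M-V/def2-TZVP//B3LYP-D3(BJ)/def2-SVP in the gas phase. Counted from the complex of the two partners the barrier in electronic energy at B3LYP-D3(BJ)/def2-SVP in the gas phase is 6.1 kcal/mol higher than counted from the separated molecules. The depth of the complex is no sharp number here: in a double-zeta basis close partners borrow each other's basis functions, and that lowers both the complex and the transition state by a few kcal/mol against the separated molecules.

What happens when only the level changes and the geometries stay? The barrier in electronic energy above the separated molecules in the gas phase, always with the saddle point and the minima on both sides as optimised at B3LYP-D3(BJ)/def2-SVP, comes to 3.9 kcal/mol at B3LYP-D3(BJ)/def2-SVP, 2.7 kcal/mol at PBE0-D3(BJ)/def2-SVP, 4.3 kcal/mol at PBE0-D3(BJ)/def2-TZVP and 7.8 kcal/mol at ωB97M-V/def2-TZVP. First, set against B3LYP-D3(BJ)/def2-SVP, PBE0-D3(BJ)/def2-SVP//B3LYP-D3(BJ)/def2-SVP lowers the barrier, counted from the separated molecules, by 1.2 kcal/mol, both in electronic energy in the gas phase. Next, set against B3LYP-D3(BJ)/def2-SVP, PBE0-D3(BJ)/def2-TZVP//B3LYP-D3(BJ)/def2-SVP moves the barrier, counted from the separated molecules, by 0.4 kcal/mol, which counts as about the same, both in electronic energy in the gas phase.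

What does a surrounding continuum do? Going from the gas phase to a conductor-like polarizable continuum model of acetonitrile at B3LYP-D3(BJ)/def2-SVP, in electronic energy, moves the barrier, counted from the separated molecules, by 0.7 kcal/mol, which counts as about the same, and going from the gas phase to a conductor-like polarizable continuum model of toluene at B3LYP-D3(BJ)/def2-SVP, in electronic energy, moves the barrier, counted from the separated molecules, by 0.5 kcal/mol, which counts as about the same. Going from the gas phase to the SMD (solvation model based on density) continuum model of acetonitrile at B3LYP-D3(BJ)/def2-SVP, in electronic energy, raises the barrier, counted from the separated molecules, by 1.5 kcal/mol, and going from the gas phase to the SMD (solvation model based on density) continuum model of toluene at B3LYP-D3(BJ)/def2-SVP, in electronic energy, raises the barrier, counted from the separated molecules, by 1.6 kcal/mol.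

Where does the step lead? The two sides differ by a reaction energy in electronic energy between the separate, relaxed molecules of the two sides at ωB97M-V/def2-TZVP//B3LYP-D3(BJ)/def2-SVP in the gas phase that comes to -94.8 kcal/mol. On the energy of the whole step, the blind forecast of -72.0 kcal/mol for the reaction energy in electronic energy between the separate, relaxed molecules of the two sides at ωB97M-V/def2-TZVP//B3LYP-D3(BJ)/def2-SVP in the gas phase came out 22.8 kcal/mol too high. The path itself has a reaction energy in electronic energy between the minima at the two ends of the path at ωB97M-V/def2-TZVP//B3LYP-D3(BJ)/def2-SVP in the gas phase that comes to -90.3 kcal/mol. The geometry's own level yields a reaction energy in electronic energy between the minima at the two ends of the path at B3LYP-D3(BJ)/def2-SVP in the gas phase that comes to -83.7 kcal/mol.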